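Question: which bonds change, and between which named atoms, in the step `N#Cc1cccc([C:2]2=[CH:3][CH2:10][CH:5]=[CH:9][CH2:7]2)c1>>N#Cc1cccc(-[c:2]2[cH:3][cH:10][cH:5][cH:9][cH:7]2)c1.[H][H]`?

The step drawn here, read from left to right, is a loss of dihydrogen from a cyclohexa-1,4-diene to an arene.

H10-H7 has to form, and H10-C10 and C7-H7 have to break: two bonds to hydrogen are lost, and one new bond joins the two hydrogens. The reactant is a six-membered carbocycle with one aryl substituent, a benzene ring that has a cyano group meta to the link between the rings. The products are a cyanobiphenyl and dihydrogen. In the reactant, C10 is a methylene carbon bonded to C3 and C5, and C7 is a methylene carbon bonded to C2 and C9. C10 bears H10 and one further hydrogen; C7 bears H7 and one further hydrogen. C3-C2 and C9-C5 are drawn double, while C10-C3, C10-C5, C2-C7 and C7-C9 are drawn single. C2 carries the aryl substituent and no hydrogen, and C3, C5 and C9 carry one hydrogen each. In the product, all six ring carbons are arene carbons, and C10 and C7 hold one hydrogen each.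

All barriers rest on electronic energies from B3LYP-D3(BJ)/def2-SVP; as its zero a barrier has the reactant at its lowest located minimum; every structure stays as optimised in the gas phase; a solvent model changes the energy alone.

For this step the calculation gives a barrier of 46.4 kcal/mol in the gas phase and of 46.2 kcal/mol in a conductor-like polarizable continuum model of toluene: a change of -0.2 kcal/mol.

In the class as counted, 117 steps, the median of the shifts is -0.2 kcal/mol, and -0.3 kcal/mol to -0.1 kcal/mol is the span of eight in ten; this step, itself counted, lies within that span.

For a further step that belongs to this class, take 0.2 kcal/mol off its barrier in the gas phase to estimate the one in the conductor-like model of toluene; that estimate has a margin of 0.1 kcal/mol, the farthest that the span runs from its median; what the margin covers is the shift's spread among the counted steps, not a model's error.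

Put to this step, the rule gives 46.4 kcal/mol less 0.2 kcal/mol, or 46.2 kcal/mol: to the tenth the barrier computed in the conductor-like model of toluene; the barrier in the gas phase, left as it is, lies 0.2 kcal/mol from the value computed in the conductor-like model of toluene.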